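Student: Which bond forms in this step, and how high is the barrier?

Tutor: Take the drawn step: `c1(Cl)[c:1]c(OC[CH:8]=[CH2:4])c(cc1CNC(=S)NCc1ccc(cc1)C(C)(C)C)OC>>Clc1[c:1]2c(OC[C@@H:8]2[CH2:4])c(OC)cc1CNC(=S)NCc1ccc(cc1)C(C)(C)C`. In the reactant, C1 is a ring carbon that carries no substituent. One of its ring neighbours bears the chlorine, and the other bears the oxygen of the allyl group. Beyond that oxygen comes a methylene group and then C8, the inner alkene carbon, which is double-bonded to C4, the terminal methylene. The methoxy group and the sulfur-bearing side chain sit on other ring carbons, away from C1.

One new bond appears: C8-C1 forms. C4-C8 becomes single. In the product, C4 is a methylene carbon attached to C8, outside the new ring, and it carries the radical site.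

In kind, the step is an attack of an aryl radical on an allyl group that makes a five-membered ring.

How close do C8 and C1 come at the saddle point, and what does C4-C8 look like there? The saddle point has C8-C1 measuring 2.32 Å at the transition state and C4-C8 at 1.34 Å at the transition state. Set beside it, the reactant has C4-C8 of length 1.32 Å in the path's first minimum. The product has C8-C1 of length 1.52 Å at the path's product end and C4-C8 at 1.49 Å in the path's last minimum.

Now your second question: how high is the climb?

The origin of both energies and geometries is OrbMol v2, which is a neural network potential. From here on, numbers mean gas-phase electronic energy, counted from the path's first minimum.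

The calculation gives the step a barrier of 2.7 kcal/mol. And where does the step finish? It comes out with a reaction energy of -35.2 kcal/mol between the two end minima. The path began from one initial conformer. The potential imitates ωB97M-V in def2-TZVPD.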